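Drawn with labels on the reacting atoms, `O[CH2:4][C:7]#[C:13][CH:11]=[O:1]>>O[CH:4]=[C:7]=[C:13]=[CH:11][OH:1]` is the first reaction of this discussion, and `C/[C:8](O)=[CH:9]\[O:12][C:5](N)=O>>C[C@@:8](O)([C:5](N)=O)[CH:9]=[O:12]` is the second reaction. The labels carry through each arrow, so any atom named in what comes next can be followed from the left side of its drawing to the right.

The first reaction starts from a chain of four carbons. One end of the chain is a methylene carbon bearing a hydroxyl group, the other end is an aldehyde group, and a carbon-carbon triple bond lies between them. Read along the chain, the carbons are C4, C7, C13 and C11; O1 is the aldehyde oxygen, and H4 is one of the two hydrogens on C4. The change is a shift of H4 along the whole length of the chain, from C4 to O1. C4-H4 breaks and O1-H4 forms. The four bonds that link those two atoms all change order: C4-C7 rises to a double bond, C7-C13 drops from a triple to a double bond, C13-C11 rises to a double bond, and C11-O1 drops to a single bond. At the saddle point the reacting atoms form a ring of six atoms: H4, C4, C7, C13, C11 and O1. The hydroxyl group on C4 stands outside these changes and keeps its own hydrogen. What is there at the end that was absent at the start is a run of three consecutive double bonds from C4 to C11, with a hydroxyl group on each terminal carbon: the old one on C4 and a new one at O1. The aldehyde group and the triple bond are gone. Read for its connections, the product is the same from either end, each terminal carbon carrying one hydrogen and one hydroxyl group. Counted off the drawing, the reactant has four bonds to hydrogen: one on the hydroxyl oxygen, two on C4 and one on C11.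

Each barrier is counted from the minimum at the reactant end of the path; all stand at ωB97M-V/def2-TZVP on geometries from B3LYP-D3(BJ)/def2-SVP in the gas phase. Temperature 298.15 K; zero-point and thermal terms from a frequency calculation at B3LYP-D3(BJ)/def2-SVP. For the first reaction, in kcal/mol: 59.9 in electronic energy, 56.8 with zero-point energy, 56.2 as an enthalpy, 57.8 as a free energy (harmonic, 1 atm), 57.6 as a free energy (low modes after Grimme, 1 M).

The second reaction starts from a molecule in two parts joined through O12. On one side stands an enol: C8 bears a methyl group and a hydroxyl group and is double-bonded to C9, which carries one hydrogen and O12. On the other side stands C5, the carbon of a carbamate, which bears an amino group and a carbonyl oxygen besides its bond to O12. The change is a shift of the carbamoyl group, attached through C5, from O12 to C8. C5-O12 breaks and C5-C8 forms. C9-O12 rises to a double bond and C8-C9 drops to a single bond. At the saddle point the reacting atoms form a ring of four atoms: C5, C8, C9 and O12. C5 exchanges one neighbour for another, and its amino group and carbonyl oxygen stay on it. The product carries an aldehyde group at C9, with O12 as its oxygen, and a primary amide at C5. C8 has three neighbours on the left of the arrow and four on the right: the methyl group, the hydroxyl group, the aldehyde group and the amide group. Those four differ from one another, and the drawing gives C8 a defined configuration, so the product holds a stereocentre that the reactant lacks. The enol and the carbamate are gone. The methyl group and the hydroxyl group stay on C8 throughout. Every hydrogen stays on its own atom on both sides of the arrow.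

The barrier of the second reaction, kind by kind, in kcal/mol: 64.8 (electronic energy), 63.3 (with zero-point energy), 62.8 (enthalpy), 64.7 (free energy, harmonic, 1 atm), 64.2 (free energy, low modes after Grimme, 1 M).

Each product is an isomer of its reactant: the atoms on the two sides of each arrow are the same, and only their connections differ. A move of the standard state from 1 atm to 1 M changes neither free-energy barrier: one species goes in and one saddle point comes out in each reaction. Apart from the standard state, the last step moves the first reaction's barrier by -0.2 and the second's by -0.5 kcal/mol: the low modes' treatment after Grimme.

Read from the drawings, the two reactions share a plan: something leaves one atom and arrives at another atom of the same molecule, while the bonds along the atoms in between change order. What travels is different, a lone hydrogen in the first reaction and a carbamoyl group in the second. The route differs too: the hydrogen goes from carbon to oxygen over three intervening carbons, the carbamoyl group from oxygen to carbon over one. The first reaction consumes an aldehyde group and the second makes one. Nitrogen appears in the second reaction alone, and a new carbon-carbon bond in the second reaction alone, while the first reaction keeps its carbon chain as it was.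

Side by side, one or more of the bonds that form or break in the first reaction end at a hydrogen atom, in the second reaction none does; both start from one molecule and end as one; the two are paired because their electronic barriers lie within 5.0 kcal/mol, their heavy atoms within three, they share no molecule and are not of one class. In electronic energy the second reaction's barrier is the higher by 4.9 kcal/mol, in free energy (low modes after Grimme, 1 M) by 6.6 kcal/mol: the gap has grown by 1.7 kcal/mol. Zero-point energy gives -1.6, the step to enthalpy -0.1, the step to free energy -0.3 and the last step +0.3 kcal/mol to the first reaction's barrier less the second's: in sum -1.7 kcal/mol, from -4.9 kcal/mol in electronic energy to -6.6 kcal/mol in free energy (low modes after Grimme, 1 M); a plus raises the first reaction's barrier against the second's. Of the four steps zero-point energy moves the gap most; among pairs of this kind (a hydrogen at the changing bonds in one reaction alone; both from one molecule to one) drawn as this one is, computed alike, in which one step leads at all, it is that step in 74 of every 100. With zero-point energy the first reaction's barrier changes by -3.1 and the second reaction's by -1.5 kcal/mol: the lower step, by 1.6 kcal/mol, is the first reaction's.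

The bond C4-H4 sits on the methylene carbon that bears the hydroxyl group, at the opposite end of the chain from the aldehyde group. In the calculation, above 2,500 cm-1 the first reaction has four modes in the reactant and three at the saddle point, the second seven and seven; in both the first count equals the number of bonds to hydrogen atoms; in the first reaction one bond to hydrogen breaks, C4-H4, and one such mode is missing at the saddle point; in the second reaction none breaks and none is missing. Split into stretches of bonds to hydrogen and everything else, of the two zero-point steps the modes above 2,500 cm-1 give -3.8 in the first reaction and -0.8 kcal/mol in the second, 3.0 kcal/mol apart, the lower in the first reaction; all other modes together give +0.7 in the first and -0.7 kcal/mol in the second. For the hydrogen shift and the carbamoyl shift of the two drawings, as in 79 of 100 pairs of this kind, the reaction with a hydrogen among the atoms whose bonds form or break has the lower zero-point step; this share is counted over all pairs of the kind, and asks only which zero-point step is the lower. In the first reaction one stretch of a bond to hydrogen, a mode above 2,500 cm-1, is there in the reactant and not at the saddle point: that of the bond that breaks; its zero-point energy comes off the barrier; of the 3.0 kcal/mol that the modes above 2,500 cm-1 put between the two zero-point steps, all other modes together take back 1.4 kcal/mol.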